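Which bonds have to be made and broken to get from the left side to the right side of `O=[S@:2](c1ccccc1F)[O:5][CH2:7][CH:6]=[CH2:8]>>O=[S@@:2](c1ccccc1F)([CH2:8][CH:6]=[CH2:7])=[O:5]`?

C8-S2 has to be made and C7-O5 has to be broken. As drawn, from left to right, this step is a [2,3] rearrangement of an allyl sulfinate to an allyl sulfone.

On the left stands the allyl sulfinate. In it, S2 carries three partners: an oxygen joined by a double bond, O5 joined by a single bond, and an aromatic ring with a fluorine on the carbon next to the one bonded to S2. O5 links S2 to the allyl chain through C7, a methylene carbon. C7 is singly bonded to C6, which bears one hydrogen, and C6 is doubly bonded to the terminal methylene carbon C8. On the right stands the allyl sulfone. Here S2 carries four partners: the aromatic ring, two oxygens joined by double bonds, and C8. O5 has no bond to carbon on this side and is a terminal oxygen on S2. The new C8-S2 bond ties the chain to sulfur through the carbon that is the alkene end on the left, and C7 is the terminal methylene carbon on the right. C6-C7 rises to a double bond, C8-C6 drops to a single bond, and O5-S2 rises to a double bond. At the transition state the reacting atoms form a ring of five atoms: S2, O5, C7, C6 and C8.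

Electronic energies in the gas phase are used throughout; reaction energies are differences between the reactant and the product, each at its lowest located minimum; only the level of the energy changes: the geometries are those of B3LYP-D3(BJ)/def2-SVP. This step's reaction energy is 4.4 kcal/mol at B3LYP-D3(BJ)/def2-SVP and -10.2 kcal/mol at ωB97M-V/def2-TZVP, a shift of -14.6 kcal/mol; so the reaction energy changes sign with the level. In this class, with 97 steps counted, shifts run from -15.5 kcal/mol to -13.5 kcal/mol in eight cases of ten, with a median of -14.6 kcal/mol; among those counted, this step lies inside that span. With a further step of this class in hand, the class's rule gives its reaction energy at ωB97M-V/def2-TZVP as the one at B3LYP-D3(BJ)/def2-SVP less 14.6 kcal/mol; the margin is 1.1 kcal/mol, that span's farthest reach from its median; it is the shift's spread that the margin measures: how near either level comes to the true value is another matter. On this step 4.4 kcal/mol less 14.6 kcal/mol gives -10.2 kcal/mol, which is the value computed at ωB97M-V/def2-TZVP to the tenth.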